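`C[C:3]#[N+:9][O-:8].C[C:2]1=[CH:7]C1`

The ring in which the bonds change has five atoms: C3, N9 and O8 of one partner, C2 and C7 of the other. The first partner is `C[C:3]#[N+:9][O-:8]`, a chain in which a methyl group sits on C3, C3 is drawn with a triple bond to N9, and N9 carries the formal positive charge beside the formal negative charge on O8. The second is `C[C:2]1=[CH:7]C1`, a ring of three carbons whose double bond joins C2, which bears a methyl group, and C7, which bears a hydrogen.

What has to happen can be read from the product `C[C:3]1=[N:9][O:8][C@H:7]2C[C@@:2]12C`. C3-C2 forms and O8-C7 forms. With these two new bonds a ring of five atoms stands fused to the ring of three carbons, and the two rings share C2 and C7. C3-N9 is drawn as a double bond in the product, and C2-C7 drops to a single bond.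

Three questions are open. Where on the path does the transition state lie? How high is it? And how far has each of the two new bonds come at the points that the path offers?

A word on measures comes before any of this: by bond order is meant the Wiberg bond order in the IAO basis, by charge the IAO charge. The distances to watch are those between C3 and C2 and between O8 and C7.

Where is the top of the path? In the calculation, the transition state lies at 25% of the stretch of the path in which the bonds change. As a verdict on that position, judged by how far the bond changes have come, the transition state is early.

What do the two new bonds look like at that place? The computed bond orders say that at the transition state, C3-C2 and O8-C7 are about equally far along.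

Does anything interrupt the way from the saddle point to the product? According to the computed profile, the path has a single stage.

Now the height. For the energies a convention is needed: what follows is electronic energy at B3LYP-D3(BJ)/def2-SVP in the gas phase wherever nothing else is named, with each barrier counted from the complex of the two partners. The saddle point stands as a 13.2 kcal/mol barrier in electronic energy above the complex of the two partners at B3LYP-D3(BJ)/def2-SVP in the gas phase. A second energy on the same geometry yields a 16.0 kcal/mol barrier in electronic energy above the complex of the two partners at ωB97M-V/def2-TZVP//B3LYP-D3(BJ)/def2-SVP in the gas phase.

Beyond the top, the thing to look at is again the pair of contacts that close the ring, and with them the energy. At a point in the middle of the stretch, 52% into the stretch of the path in which the bonds change, the electronic energy at B3LYP-D3(BJ)/def2-SVP in the gas phase stands at 0.5 kcal/mol above the complex of the two partners; C3-C2 is 1.94 Å long (bond order 0.65), O8-C7 is 2.13 Å long (0.49).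

What remains is the end of the stretch, where the fused rings of the product stand complete. How long are the two new bonds there, and where does the energy stand? At the end, 100% into that stretch the energy stands at -53.7 kcal/mol; C3-C2 is 1.53 Å long (bond order 0.98), O8-C7 is 1.56 Å long (0.90).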